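How high is the barrier of this step, when one saddle point seems to carry several different numbers?

Begin with the two bonds in the reaction as drawn, `c1cc(ccc1)N(C(=O)CC)[C@@H]1C[N:7](CC1)Cc1ccccc1.[Br:5][CH2:8]C=C>>C=C[CH2:8][N@+:7]1(Cc2ccccc2)CC[C@H](N(C(=O)CC)c2ccccc2)C1.[Br-:5]`: N7-C8 forms and C8-Br5 breaks. In the substrate N7 has three carbon neighbours. In the product it has four and a positive formal charge, and Br5 stands alone as bromide, with a negative one. As drawn, the step is a halide displacement at carbon by a tertiary amine.

Two things stay open before any number can mean anything. Which kind of energy is being quoted? And from what is the count made? We take them in turn, once the terms are fixed.

We begin with the setting: gas-phase electronic energy, with barriers counted from the separate molecules, where nothing else is named. Coordinates and energies were obtained with a neural network potential, OrbMol v2. In those terms the saddle point of this step has a barrier of 17.8 kcal/mol above the separated molecules, in electronic energy. The path began from a single starting conformer.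

Now the kind of energy. In the treatment of low modes after Grimme, each vibration's entropy lies between that of a harmonic oscillator and that of a free rotor, and the softer the vibration, the closer to the rotor, while zero-point energy and enthalpy stay harmonic. The barrier measured from the separated molecules rises by 15.2 kcal/mol once free energy (Grimme's treatment of low modes, 298 K, 1 atm) is used instead of electronic energy. This gives the step a barrier of 33.0 kcal/mol above the separate molecules, in free energy.

Now the count itself. The substrate and the allyl bromide can be taken as two separate molecules, or as one unit of the two lying together. These are two different zeros for one and the same saddle point. Back in electronic energy, the step shows a barrier of 24.9 kcal/mol above the partners' complex, in electronic energy. The electronic barrier is 7.1 kcal/mol higher from the complex of both partners than from the isolated molecules. In free energy the same saddle point has a barrier of 26.3 kcal/mol above the two partners' complex, in free energy. The potential aims to copy ωB97M-V with def2-TZVPD.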